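The forecaster thought of the amide on the right-hand side as soon as it saw `CC(C)(C)/[CH:6]=[CH:5]/[CH2:8][O:4][C:9](C)=[NH:1]>>CC(C)(C)[C@H:6]([NH:1][C:9](C)=[O:4])[CH:5]=[CH2:8]`, and it reasoned that an amide carbonyl should be far more stable than the imidate carbon-nitrogen double bond.

As drawn, from left to right, this step is a [3,3]-sigmatropic rearrangement of an allylic imidate to an amide (the Overman type).

A synthetic chemist reads the drawing the same way, atom by atom. On the left, C9 carries a methyl group, a double bond to N1 and a single bond to O4. O4 is tied through the methylene carbon C8 to the alkene C5-C6, and C6 bears a tert-butyl group. On the right, N1 sits on C6 and the alkene has moved to the end of the chain. N1-C6 forms and O4-C8 breaks. C5-C6 drops to a single bond and C8-C5 rises to a double bond. On the other side of the molecule, C9-O4 rises to a double bond and N1-C9 drops to a single bond.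

The forecaster reasoned that a step so strongly downhill should have an early transition state, one that would look more like the reactant than the product. It expected the forming N1-C6 bond to be still long at that point. The breaking O4-C8 bond should be only moderately stretched. The forecaster judged that both partial bonds would be long, with O4-C8 the shorter of the two because the incipient carbonyl should help to cleave it. The tert-butyl group on C6 was the one complication to the forecaster. It expected that large group to keep N1 somewhat further out than an unsubstituted end would. The same group should raise the barrier a little. The forecaster reasoned that an imidate with no strongly electron-withdrawing group on C9 would rearrange only with some effort.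

Now the calculated structure. In the calculation the reacting atoms form a ring of six atoms in a chair, and the saddle point has a single imaginary frequency of 438i cm-1.

Start with the bond being made. The optimised structure has N1-C6 measuring 2.17 Å at the transition state, against N1-C6 measuring 1.47 Å at the product end of the path. The blind forecast of 2.25 Å for N1-C6 at the transition state was 0.08 Å too long, which counts as a hit.

The other bond has O4-C8 measuring 1.44 Å at the reactant end of the path and then O4-C8 measuring 1.95 Å at the transition state. The forecast of 1.95 Å for O4-C8 was exactly right, which counts as a hit.

Lengths tell a chemist where the atoms are, and bond orders tell how much of each bond is there. For what comes now, the charges are IAO charges and the bond orders are of Wiberg's kind, in the IAO basis, at B3LYP-D3(BJ)/def2-SVP. At the saddle point the two main bonds stand at a bond order of 0.33 for N1-C6 at the transition state and a bond order of 0.39 for O4-C8. On the nitrogen and oxygen side of the ring the structure has a bond order of 1.36 for C9-O4 and a bond order of 1.53 for N1-C9. Along the carbon chain it has a bond order of 1.43 for C8-C5 and a bond order of 1.45 for C5-C6.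

How far has each of the two main bonds come? N1-C6 has covered 34% of the way to its product bond order, and O4-C8 has covered 57% of the way to its product bond order. The two forming and breaking bonds have made 45% of their change in bond order on average, with a synchronicity of 0.74 at the transition state. The blind forecast that the transition state would be early does not hold: the saddle point is central. At the transition state, O4-C8 is further along than N1-C6, and along the path the bonds change in one stage. The motion across the saddle point tells the same bonds apart: N1-C6 makes up 41% of the stretching of the two forming and breaking bonds in the imaginary mode, and O4-C8 makes up 59% of the stretching of the two forming and breaking bonds in the imaginary mode.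

Next the charges, atom by atom. The oxygen goes from -0.35 e on O4 at the reactant end of the path to -0.46 e on O4 at the transition state. The carbon that receives the nitrogen goes from -0.11 e on C6 at the reactant end of the path to 0.01 e on C6 at the transition state.

That leaves what a chemist planning this step asks about in the end, the energy. For the energies of this step, here the level is ωB97M-V/def2-TZVP//B3LYP-D3(BJ)/def2-SVP in the gas phase, energies are told in free energy (low modes after Grimme, 1 M) and a barrier is measured from the minimum at the reactant end of the path, save where something else is named. The step as a whole comes out with a reaction energy of -13.2 kcal/mol between the minima at the two ends of the path, in free energy (low modes after Grimme, 1 M) at ωB97M-V/def2-TZVP//B3LYP-D3(BJ)/def2-SVP in the gas phase. The imidate faces a barrier that comes to 39.0 kcal/mol above the minimum at the reactant end of the path, in free energy (low modes after Grimme, 1 M) at ωB97M-V/def2-TZVP//B3LYP-D3(BJ)/def2-SVP in the gas phase. The blind forecast of 29.0 kcal/mol for the barrier in free energy (low modes after Grimme, 1 M) above the minimum at the reactant end of the path at ωB97M-V/def2-TZVP//B3LYP-D3(BJ)/def2-SVP in the gas phase was 10.0 kcal/mol too low.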